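The bonds to be made in `Cl[C:6]1=[CH:9][CH:5]=[CH:8]C1.N#C[C:4]#[CH:3]>>N#C[C:4]1=[CH:3][C@@H:8]2C[C@@:6]1(Cl)[CH:9]=[CH:5]2` are C6-C4 and C8-C3, and the bonds that change order are C6-C9, C9-C5, C5-C8 and C4-C3. As drawn, from left to right, this step is a Diels-Alder reaction with an alkyne as the dienophile. The diene is `Cl[C:6]1=[CH:9][CH:5]=[CH:8]C1`, a cyclopentadiene: a ring of five carbons that carries one chlorine atom. Its two double bonds are C6-C9 and C5-C8, joined through the single bond C9-C5, and an unlabelled methylene carbon links C8 back to C6 and closes the ring. The ends of the diene are C6 and C8, so these two atoms take the new bonds. As drawn, the two ends differ: C6 bears the chlorine atom and no hydrogen, whereas C8 bears one hydrogen. The inner atoms C9 and C5 bear one hydrogen each. The dienophile is `N#C[C:4]#[CH:3]`, cyanoacetylene, with the triple bond C4-C3 between a carbon that bears the cyano group, C4, and a carbon that bears a hydrogen, C3. Both partners are unsymmetrical, and the drawn product pairs their ends in one way: the chlorine-bearing C6 bonds to the cyano-bearing C4, and C8 bonds to C3. At the saddle point the reacting atoms C6, C9, C5, C8, C3 and C4 form a ring of six atoms. C6-C9 and C5-C8 each drop to a single bond, C9-C5 rises to a double bond, and C4-C3 drops to a double bond. New in the product is a bicyclic skeleton with C6 and C8 as bridgeheads, spanned by the methylene carbon, by C9-C5 and by C4-C3; C6 now bears the chlorine atom and three ring bonds to carbon beside it. Counted from the separated molecules: electronic energies, gas phase, geometries from B3LYP-D3(BJ)/def2-SVP throughout. At B3LYP-D3(BJ)/def2-SVP this step's barrier is 10.0 kcal/mol, at B3LYP-D3(BJ)/def2-TZVP 13.1 kcal/mol: a move by +3.1 kcal/mol. Of its class 78 steps are computed alike: for them that move has a median of +2.5 kcal/mol, and eight of ten lie between +1.6 kcal/mol and +3.1 kcal/mol: this step lies at the upper edge of that span. In eight of ten or more of these steps the class's median, added to the barrier at B3LYP-D3(BJ)/def2-SVP, gave the barrier at B3LYP-D3(BJ)/def2-TZVP to within 0.9 kcal/mol: on a next step of the class computed alike allow for that much. For this step too the sum came within the allowance: 12.5 kcal/mol, 0.6 kcal/mol from its barrier at B3LYP-D3(BJ)/def2-TZVP; with nothing added the two barriers lie 3.1 kcal/mol apart; this step is itself among the 78 steps counted.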